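A: Here are the structures: `COc1cccc(/[C:3](=[N:4]\C)[O:1][C:2](C)=O)c1>>COc1cccc([C:3]([N:4](C)[C:2](C)=O)=[O:1])c1`. The forecaster pictured a concerted shift inside one molecule, through a cyclic transition state.

B: What is the step called?

A: As drawn, from left to right, this step is a Mumm rearrangement.

B: And what is joined to what?

A: C3 carries the aryl ring with its methoxy group. It is double-bonded to N4, which bears a methyl group, and single-bonded to O1. O1 carries the acetyl group through C2. N4-C2 forms and O1-C2 breaks, while C3-O1 rises to a double bond and C3-N4 drops to a single bond.

B: How did the forecaster judge the two reacting centres?

A: The forecaster reasoned that N4 would be a reasonably good nucleophile because C3 would be donating through its oxygen. The forecaster assumed that the aryl ring with its meta methoxy group would be close to neutral. The forecaster judged that C2 would be a normal ester-like electrophile.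

B: And the energy?

A: The forecaster argued that the step should be clearly exergonic, since an amide-type bond to nitrogen and a carbonyl on C3 should be much more stable than an imidate plus an ester. It thought the main cost would be the cyclic arrangement itself, and it expected some loss of conjugation with C2 turning pyramidal.

B: What should the transition state look like?

A: The forecaster expected C2 to be roughly tetrahedral, with both partial bonds long and N4-C2 the longer of the two. It reasoned that the driving force would pull the transition state earlier, but it thought the ring would demand a lot of bond reorganization. It concluded that the transition state should be central.

B: Now the calculation. How high is the climb?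

A: Barriers are counted from the reactant at its lowest located minimum; unless something else is named they are given in free energy (harmonic, 1 M), in the gas phase, at ωB97M-V/def2-TZVP//B3LYP-D3(BJ)/def2-SVP. For this shift the calculation finds a barrier in free energy (harmonic, 1 M) above the reactant at its lowest located minimum at ωB97M-V/def2-TZVP//B3LYP-D3(BJ)/def2-SVP in the gas phase that comes to 19.7 kcal/mol. The blind forecast of 27.0 kcal/mol for the barrier in free energy (harmonic, 1 M) above the reactant at its lowest located minimum at ωB97M-V/def2-TZVP//B3LYP-D3(BJ)/def2-SVP in the gas phase came out 7.3 kcal/mol too high.

B: And the step as a whole?

A: For the whole step there is a reaction energy in free energy (harmonic, 1 M) between the separate, relaxed molecules of the two sides at ωB97M-V/def2-TZVP//B3LYP-D3(BJ)/def2-SVP in the gas phase that comes to -14.4 kcal/mol.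

B: What motion crosses the saddle point?

A: The optimised structure has a single imaginary frequency of 353i cm-1. N4-C2 makes up 48% of the stretching of the two forming and breaking bonds in the imaginary mode, and O1-C2 makes up 52% of the stretching of the two forming and breaking bonds in the imaginary mode.

B: Take N4-C2 on its own.

A: The path closes with an N4-C2 distance of 1.41 Å at the product end of the path, and the saddle point has an N4-C2 distance of 1.90 Å at the transition state. The forecast of 1.90 Å for N4-C2 came out exactly right, which counts as a hit.

B: And O1-C2?

A: The path opens with an O1-C2 distance of 1.38 Å at the reactant end of the path, and the saddle point has an O1-C2 distance of 1.72 Å at the transition state. The forecast of 1.72 Å for O1-C2 came out exactly right, which counts as a hit.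

B: What do the atoms around the acetyl carbon carry?

A: The bond orders are of Wiberg's kind, in the IAO basis and the charges are IAO charges, at B3LYP-D3(BJ)/def2-SVP. The path has O1 with a charge of -0.33 e at the reactant end of the path, then O1 with a charge of -0.44 e at the transition state. On the nitrogen side it has N4 with a charge of -0.32 e at the reactant end of the path, then N4 with a charge of -0.28 e at the transition state. The acetyl carbon shows C2 with a charge of 0.54 e at the reactant end of the path, then C2 with a charge of 0.51 e at the transition state.

B: How far have the bonds come at the saddle point?

A: The calculation assigns a bond order of 0.42 for N4-C2 and a bond order of 0.51 for O1-C2. The other two bonds show a bond order of 1.25 for C3-O1 and a bond order of 1.54 for C3-N4. N4-C2 stands at 38% of its change in bond order, and O1-C2 stands at 49% of its change in bond order. On average the two forming and breaking bonds stand at 43% of their change in bond order.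

B: And the overall look of the transition state?

A: The blind forecast that the transition state would be central holds: this is a central transition state.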